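Bonds to make in `Cl[C:1]#[N+:8][O-:6].CC[C:2](C(C)(C)C)=[O:7]>>CC[C@:2]1(C(C)(C)C)[O:6][N:8]=[C:1](Cl)[O:7]1`: C1-O7 and O6-C2, both new. On the drawing C1-N8 is triple on the left and double on the right, and O7-C2 drops to a single bond. As drawn, from left to right, this step is a 1,3-dipolar cycloaddition of a nitrile oxide to a carbonyl group. Reading the product: C2 keeps its ethyl and tert-butyl groups, C1 keeps its chlorine, and the ring runs C2, O6, N8, C1, O7, five atoms as drawn. At the saddle point the reacting atoms form a ring of five atoms as well.

The saddle point and the minima on both sides were optimised at B3LYP-D3(BJ)/def2-SVP in gas phase. Every other level below is a single point on those structures. Open questions for later me: how high is the barrier at the level of the geometry, what is the reaction energy, and what does each other level give for the two?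

Unless something else is named, an energy here is an electronic energy at B3LYP-D3(BJ)/def2-SVP in the gas phase and a barrier is counted from the separated molecules. Baseline for these notes: the calculation finds a barrier of 5.7 kcal/mol at B3LYP-D3(BJ)/def2-SVP in the gas phase, in electronic energy, above the separated molecules. Alongside it stands a reaction energy of -41.2 kcal/mol at B3LYP-D3(BJ)/def2-SVP in the gas phase, in electronic energy, between the separate, relaxed molecules of the two sides.

Now one functional after another, basis set unchanged. Take the dispersion term off and the step has a barrier of 13.5 kcal/mol at B3LYP/def2-SVP//B3LYP-D3(BJ)/def2-SVP in the gas phase, in electronic energy, above the separated molecules. The two sides then come out with a reaction energy of -33.7 kcal/mol at B3LYP/def2-SVP//B3LYP-D3(BJ)/def2-SVP in the gas phase, in electronic energy, between the separate, relaxed molecules of the two sides. For that term on its own, at B3LYP-D3(BJ)/def2-SVP, in electronic energy, the D3(BJ) dispersion term lowers the barrier, counted from the separated molecules, by 7.8 kcal/mol.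

Swapping the functional brings a barrier of 6.8 kcal/mol at PBE0-D3(BJ)/def2-SVP//B3LYP-D3(BJ)/def2-SVP in the gas phase, in electronic energy, above the separated molecules. Next to it goes a reaction energy of -46.6 kcal/mol at PBE0-D3(BJ)/def2-SVP//B3LYP-D3(BJ)/def2-SVP in the gas phase, in electronic energy, between the separate, relaxed molecules of the two sides. As a shift, going from B3LYP-D3(BJ)/def2-SVP to PBE0-D3(BJ)/def2-SVP//B3LYP-D3(BJ)/def2-SVP, in electronic energy in the gas phase, raises the barrier, counted from the separated molecules, by 1.1 kcal/mol.

Then the basis set changes, with the baseline functional kept, and the step shows a barrier of 3.6 kcal/mol at B3LYP-D3(BJ)/6-31G(d)//B3LYP-D3(BJ)/def2-SVP in the gas phase, in electronic energy, above the separated molecules. Its partner number is a reaction energy of -46.0 kcal/mol at B3LYP-D3(BJ)/6-31G(d)//B3LYP-D3(BJ)/def2-SVP in the gas phase, in electronic energy, between the separate, relaxed molecules of the two sides. Written as a shift, going from B3LYP-D3(BJ)/def2-SVP to B3LYP-D3(BJ)/6-31G(d)//B3LYP-D3(BJ)/def2-SVP, in electronic energy in the gas phase, lowers the barrier, counted from the separated molecules, by 2.1 kcal/mol.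

That basis set with another functional yields a barrier of 7.6 kcal/mol at M06-2X/6-31G(d)//B3LYP-D3(BJ)/def2-SVP in the gas phase, in electronic energy, above the separated molecules. The reaction side reads as a reaction energy of -54.3 kcal/mol at M06-2X/6-31G(d)//B3LYP-D3(BJ)/def2-SVP in the gas phase, in electronic energy, between the separate, relaxed molecules of the two sides. Here, going from B3LYP-D3(BJ)/def2-SVP to M06-2X/6-31G(d)//B3LYP-D3(BJ)/def2-SVP, in electronic energy in the gas phase, raises the barrier, counted from the separated molecules, by 1.9 kcal/mol.

The final level brings another functional and another basis set, and the step has a barrier of 12.6 kcal/mol at ωB97X-D/def2-TZVP//B3LYP-D3(BJ)/def2-SVP in the gas phase, in electronic energy, above the separated molecules. With it comes a reaction energy of -42.2 kcal/mol at ωB97X-D/def2-TZVP//B3LYP-D3(BJ)/def2-SVP in the gas phase, in electronic energy, between the separate, relaxed molecules of the two sides. For this one, going from B3LYP-D3(BJ)/def2-SVP to ωB97X-D/def2-TZVP//B3LYP-D3(BJ)/def2-SVP, in electronic energy in the gas phase, raises the barrier, counted from the separated molecules, by 6.9 kcal/mol.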